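How does this chain close, `NC(=O)[C:5](CCC/[CH:2]=[CH:7]/[CH:1]=[CH2:4])=[CH2:8]>>NC(=O)[C@@:5]12CCC[C@H:2]1[CH:7]=[CH:1][CH2:4][CH2:8]2`, and how high is the climb to its transition state?

On seeing the structures the forecaster thought that the amide on C5 should polarize the C5-C8 double bond and make C8 the electron-poor end. Let us read the drawing alongside that thought. C5 carries the amide and the methylene end C8. A tether of three methylene carbons joins C5 to C2. In the reactant, C2 is double-bonded to C7, C7 is singly bonded to C1, and C1 is double-bonded to C4. In the product, C4-C8 and C2-C5 have formed, C1-C7 has risen to a double bond, and C4-C1, C7-C2 and C8-C5 have each dropped to a single bond. The drawn product is a six-membered ring fused to a five-membered ring.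

As drawn, from left to right, this step is an intramolecular Diels-Alder reaction.

The forecaster reasoned that the unsubstituted end C4 should be the natural partner to reach C8 first. C5 would become a quaternary centre bearing the amide, the tether and two bonds of the new cyclohexene ring, and C2 would have to reach it across the short tether. The forecaster concluded that C4-C8 should be clearly the shorter of the two forming bonds at the transition state and that C2-C5 should still be long.

Then came the height of the climb. The forecaster expected the amide to activate the C5-C8 double bond. It reasoned that the tether would have to fold the diene and bring it over that double bond. The trans ring fusion should twist the tether more than a cis approach would. The reactant should start as a relaxed extended chain, and that conformational cost would count in the electronic barrier. The forecaster pictured one bond fairly advanced and the other still long, and it reasoned that the diene would be only partly reorganized. A central transition state, roughly midway along the path, was the expected result.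

Now we can turn to the calculation. The level is ωB97M-V/def2-TZVP//B3LYP-D3(BJ)/def2-SVP in the gas phase, the energies are given in electronic energy and a barrier is counted from the minimum at the reactant end of the path, unless something else is named. For the climb from the open chain, the calculation gives a 22.9 kcal/mol barrier in electronic energy above the minimum at the reactant end of the path at ωB97M-V/def2-TZVP//B3LYP-D3(BJ)/def2-SVP in the gas phase. The blind forecast of 24.0 kcal/mol for the barrier in electronic energy above the minimum at the reactant end of the path at ωB97M-V/def2-TZVP//B3LYP-D3(BJ)/def2-SVP in the gas phase was 1.1 kcal/mol too high, which counts as a hit. The path ends at the bicycle, with a -30.7 kcal/mol reaction energy in electronic energy between the minima at the two ends of the path at ωB97M-V/def2-TZVP//B3LYP-D3(BJ)/def2-SVP in the gas phase.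

Let us go back to the saddle point itself, where the ring fusion is trans and the carbonyl group on C5 is s-trans. The optimised structure has C4-C8 measuring 2.22 Å at the transition state. The forecast of 2.15 Å for C4-C8 was 0.07 Å too short, which counts as a hit. Turning to the bond at the tethered end, the same structure has C2-C5 measuring 2.29 Å. The forecast of 2.48 Å for C2-C5 was 0.19 Å too long. At the product end of the path the calculation has C4-C8 measuring 1.56 Å at the product end of the path and C2-C5 measuring 1.56 Å.

Lengths are one measure, and bond orders give us a second. Bond orders are Wiberg bond orders in the IAO basis and charges are IAO charges, at B3LYP-D3(BJ)/def2-SVP. The saddle point carries C4-C8 with a bond order of 0.40 at the transition state and C2-C5 with a bond order of 0.28. The three carbon-carbon bonds drawn double in the reactant appear there as C4-C1 with a bond order of 1.50, C7-C2 with a bond order of 1.50 and C8-C5 with a bond order of 1.47. The link between the two diene double bonds appears as C1-C7 with a bond order of 1.36.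

Now put those orders on the scale of the whole path. C4-C8 has covered 40% of the way to its product bond order, and C2-C5 has covered 29% of the way to its product bond order. On average the two forming bonds stand at 35% of their change in bond order. The two forming bonds share a synchronicity of 0.85 at the transition state. Along the path the bonds change in one stage. The blind forecast that the transition state would be central does not hold: this is an early transition state.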